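`Cc1ccc([C:7]#[C:5][CH2:1][N+:4](C)(C)[O-:8])cc1`

What does exchanging the 4-methylphenyl group on C7 for a 4-cyanophenyl group do to the barrier and the transition state of the reaction `Cc1ccc([C:7]#[C:5][CH2:1][N+:4](C)(C)[O-:8])cc1>>Cc1ccc([C:7](=[C:5]=[CH2:1])[O:8][N:4](C)C)cc1`?

The bond C7-O8 has to form and the bond C1-N4 has to break. In the reactant, N4 carries a formal positive charge and O8 a formal negative charge; in the product both are neutral, and O8 stands between C7 and N4. The carbon chain changes as well: C5-C1 is drawn single in the reactant and double in the product, while C7-C5 is drawn triple in the reactant and double in the product. C1, C5 and C7 end as a chain joined by two double bonds.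

The second member is `C[N+:4](C)([O-:8])[CH2:1][C:5]#[C:7]c1ccc(C#N)cc1`, the same chain with a cyano group in place of the methyl group, on the ring carbon opposite the one bonded to C7. The ring stands directly on C7, an atom that gains a bond, and the exchanged group sits on that ring, beyond the reacting atoms. From C7, the bond that breaks is reached through C5.

Two questions are open. How high is the barrier in each member? And what happens at C7-O8, beside the ring, and at C1-N4, on the far side of C5?

The level here is ωB97M-V/def2-TZVP//B3LYP-D3(BJ)/def2-SVP in the gas phase and the kind of energy electronic energy, save where another is named; a barrier is measured from the reactant at its lowest located minimum. For the two members, going from the 4-cyanophenyl member to the 4-methylphenyl member raises the barrier in electronic energy above the reactant at its lowest located minimum at ωB97M-V/def2-TZVP//B3LYP-D3(BJ)/def2-SVP in the gas phase by 3.5 kcal/mol, from 20.0 kcal/mol to 23.5 kcal/mol.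

Now the two saddle points. The 4-methylphenyl member has 2.16 Å for C7-O8 and 2.04 Å for C1-N4 at the transition state of the 4-methylphenyl member, and the 4-cyanophenyl member has 2.17 Å for C7-O8 and 1.98 Å for C1-N4 at the transition state of the 4-cyanophenyl member. The bond orders are of Wiberg's kind, in the IAO basis, at B3LYP-D3(BJ)/def2-SVP. Starting at the atom that carries the ring, the two members are about the same in the C7-O8 distance, the mean share of their change in bond order that the two forming and breaking bonds have made and the synchronicity, all at the transition state. Turning to the bond that breaks, C1-N4 at the transition state of the 4-cyanophenyl member, 1.98 Å, is shorter than that bond at the transition state of the 4-methylphenyl member, 2.04 Å. Within one member the two bonds can also be set against each other: at the transition state of the 4-methylphenyl member, C1-N4 is further along than C7-O8. Along the path, the transition state is early in both members.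

Where does the step end? The reaction energy in electronic energy between the reactant and the product, each at its lowest located minimum at ωB97M-V/def2-TZVP//B3LYP-D3(BJ)/def2-SVP in the gas phase for the 4-cyanophenyl member, -14.9 kcal/mol, is lower than that for the 4-methylphenyl member, -12.5 kcal/mol. A second pair of barriers stands beside the first: the barrier in electronic energy above the reactant at its lowest located minimum at B3LYP-D3(BJ)/def2-SVP in the gas phase for the 4-cyanophenyl member, 11.2 kcal/mol, is lower than that for the 4-methylphenyl member, 13.5 kcal/mol.

Does the C1-N4 distance at the transition state go along with the barrier in this pair?

In this pair the lower barrier in electronic energy above the reactant at its lowest located minimum at ωB97M-V/def2-TZVP//B3LYP-D3(BJ)/def2-SVP in the gas phase goes with the shorter C1-N4 distance at the transition state.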